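A: In `c1[n:1]c2n(c(nc2c(-c2ccc(nc2C)OC)c1)CC)[C@H](C1CC1)C.C[CH2:3][Br:8]>>C(c1n(c2c(n1)c(-c1c(nc(OC)cc1)C)cc[n+:1]2[CH2:3]C)[C@H](C1CC1)C)C.[Br-:8]` two bonds change: N1-C3 forms and C3-Br8 breaks.

B: Which atoms are those?

A: N1 is a ring nitrogen of the substrate that carries no substituent in the reactant. C3 is the methylene carbon of the bromoethane, the one bonded to Br8.

B: And the charges?

A: Both reactants are neutral; in the product N1 carries a formal positive charge and Br8 is a bromide anion. What happens here is a halide displacement at carbon by a pyridine-type nitrogen.

B: How high is the saddle point between those two sides, and how many numbers can be called its barrier?

A: Fix one convention. For what follows, the measure is gas-phase electronic energy, from the separate molecules, where nothing else is named. Energies and coordinates are those of a neural network potential named OrbMol v2. This step has a barrier that comes to 33.0 kcal/mol in electronic energy above the isolated molecules. The path was followed from one starting conformer.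

B: That is the bare electronic energy. What does free energy make of it?

A: The step has a barrier that comes to 46.5 kcal/mol in free energy (1 atm, 298 K, low modes after Grimme) above the separate molecules. The barrier measured from the separated molecules rises by 13.5 kcal/mol when free energy takes the place of electronic energy.

B: What does the treatment of low modes after Grimme do?

A: It places the entropy of each vibration between that of a harmonic oscillator and that of a free rotor, closer to the rotor the softer the vibration, while zero-point energy and enthalpy stay harmonic.

B: Does the count have another zero?

A: Yes: the same saddle point has a barrier that comes to 38.2 kcal/mol in electronic energy above the two partners' complex. From the complex of both partners the electronic barrier is 5.2 kcal/mol higher than from the separated molecules.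

B: And in free energy?

A: There the same saddle point has a barrier that comes to 39.1 kcal/mol in free energy above the complex of the two partners. The potential aims to copy ωB97M-V/def2-TZVPD.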